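`C[c:3]1[c:2](O)[n:8]o[c:5]1N`

Notes to self on what gets made and broken between C5, N8, C3 and C2, with the labelled drawing in front of me: `C[c:3]1[c:2](O)[n:8]o[c:5]1N>>C[C:3]1=[C:2](O)[N:8]2O[C:5]21N`. In this step, as in every member of its class, a carbon-nitrogen bond forms, an aromatic carbon-carbon bond becomes a double bond, an aromatic carbon-carbon bond becomes a single bond, an aromatic carbon-nitrogen bond becomes a single bond, an aromatic carbon-oxygen bond becomes a single bond and an aromatic nitrogen-oxygen bond becomes a single bond; the members are steps that start from one molecule, all from two public data sets and recomputed here. For the class it counts which bonds change and which of them share an atom, nothing else in the molecule; no member has more than 10 non-hydrogen atoms.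

The reactant is one neutral molecule, an isoxazole: a five-membered aromatic ring running C3, C2, N8, the unlabelled oxygen, C5 and back to C3. Three substituents stand on that ring. C3 carries the methyl group, C2 the hydroxyl group and C5 the amino group. N8 has no substituent, and N8 and C5 are both bonded to the ring oxygen. The one new bond is C5-N8, between the two neighbours of that oxygen. Nothing in the drawing breaks outright; the other labelled bonds change order. C5-C3 drops to a single bond, C2-N8 drops to a single bond, and C2-C3 rises to a double bond. The product `C[C:3]1=[C:2](O)[N:8]2O[C:5]12N` is bicyclic: a three-membered ring of N8, the oxygen and C5 is fused along the new bond to a four-membered ring of C5, C3, C2 and N8. C5 is now a saturated carbon bearing the amino group, and N8 is a three-connected nitrogen at the ring fusion.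

Both barriers are electronic energies in the gas phase, counted from the minimum at the reactant end of the path, on geometries from B3LYP-D3(BJ)/def2-SVP. The barrier of this step: 75.9 kcal/mol at B3LYP-D3(BJ)/def2-SVP; 72.8 kcal/mol at ωB97M-V/def2-TZVP; the move, -3.1 kcal/mol. The class's own record, 33 steps computed alike: a median move of -3.3 kcal/mol, eight of ten from -4.0 kcal/mol to -2.8 kcal/mol: this step lies inside that span. For a next step computed alike expect the barrier at ωB97M-V/def2-TZVP within 0.7 kcal/mol of its barrier at B3LYP-D3(BJ)/def2-SVP plus the class's median: in the class itself that held for eight of ten or more of the steps. Taken as it is, this step's barrier at B3LYP-D3(BJ)/def2-SVP misses the one at ωB97M-V/def2-TZVP by 3.1 kcal/mol; with the median added it reads 72.6 kcal/mol and misses by 0.2 kcal/mol: within the allowance. The 33 steps counted include this step.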